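`BrC=[C:2]=[O:3].CO[C:8](C)=[C:4]=O`

Which number is the barrier of this step, when one saddle point can be quoted with several?

Let us begin with the bonds, and then take the numbers one at a time. C8-C2 forms, C4-O3 forms, C8-C4 drops to a single bond, and C2-O3 drops to a single bond. The partners are `[O:3]=[C:2]=CBr`, which brings C2 and O3, and `CO[C:8](C)=[C:4]=O`, which brings C8 and C4. The product is `CO[C@@:8]1(C)[C:4](=O)[O:3]/[C:2]1=C\Br`. In it, C8 carries the methoxy and methyl groups, and C2 stays joined to the carbon that bears the bromine. The product holds a four-membered ring.

As drawn, from left to right, this step is a [2+2] cycloaddition of two ketenes to a 4-alkylidene beta-lactone (the diketene type).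

So how high is the saddle point between these structures? Which kind of energy does that height belong to, and from which starting point is it counted? The level is ωB97M-V/def2-TZVP//B3LYP-D3(BJ)/def2-SVP in the gas phase and the energies are given in electronic energy, unless something else is named; a barrier is counted from the separated molecules.

For this step the calculation finds a barrier of 8.7 kcal/mol in electronic energy above the separated molecules at ωB97M-V/def2-TZVP//B3LYP-D3(BJ)/def2-SVP in the gas phase. What happens once zero-point energy enters? The step then has a barrier of 10.0 kcal/mol in electronic energy with zero-point energy above the separated molecules at ωB97M-V/def2-TZVP//B3LYP-D3(BJ)/def2-SVP in the gas phase. And enthalpy? Here the saddle point stands at a barrier of 9.3 kcal/mol in enthalpy above the separated molecules at ωB97M-V/def2-TZVP//B3LYP-D3(BJ)/def2-SVP in the gas phase.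

Free energy is the next kind, taken at the start with a harmonic treatment of all vibrations. The computed value is a barrier of 23.1 kcal/mol in free energy (harmonic, 1 atm) above the separated molecules at ωB97M-V/def2-TZVP//B3LYP-D3(BJ)/def2-SVP in the gas phase. What if the low modes get their own treatment? That variant yields a barrier of 23.5 kcal/mol in free energy (low modes after Grimme, 1 atm) above the separated molecules at ωB97M-V/def2-TZVP//B3LYP-D3(BJ)/def2-SVP in the gas phase.

The standard state of a free energy for dissolved molecules is the fixed reference concentration at which every species is counted, in place of the fixed pressure of a gas. With that reference the step has a barrier of 21.2 kcal/mol in free energy (harmonic, 1 M) above the separated molecules at ωB97M-V/def2-TZVP//B3LYP-D3(BJ)/def2-SVP in the gas phase. The treatment of low modes on the same reference yields a barrier of 21.6 kcal/mol in free energy (low modes after Grimme, 1 M) above the separated molecules at ωB97M-V/def2-TZVP//B3LYP-D3(BJ)/def2-SVP in the gas phase.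

Every one of these values counts from the separated molecules. Is there a second starting point, and how high is the same saddle point above it? Counting from there, the calculation arrives at a barrier of 13.6 kcal/mol in electronic energy above the complex of the two partners at ωB97M-V/def2-TZVP//B3LYP-D3(BJ)/def2-SVP in the gas phase. The enthalpy counterpart is a barrier of 12.8 kcal/mol in enthalpy above the complex of the two partners at ωB97M-V/def2-TZVP//B3LYP-D3(BJ)/def2-SVP in the gas phase. For free energy the same count yields a barrier of 17.6 kcal/mol in free energy (harmonic, 1 atm) above the complex of the two partners at ωB97M-V/def2-TZVP//B3LYP-D3(BJ)/def2-SVP in the gas phase. With the low modes treated apart, the step has a barrier of 16.1 kcal/mol in free energy (low modes after Grimme, 1 atm) above the complex of the two partners at ωB97M-V/def2-TZVP//B3LYP-D3(BJ)/def2-SVP in the gas phase.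

How far apart do the two starting points lie? Counted from the complex of the two partners the barrier in electronic energy at B3LYP-D3(BJ)/def2-SVP in the gas phase is 7.2 kcal/mol higher than counted from the separated molecules. Keep basis-set superposition in mind: with a double-zeta basis, partners that sit close use each other's basis functions, so the complex and the saddle point both come out a few kcal/mol too low relative to the separated molecules.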